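`O=[c:4]1[o:7][c:6](-c2ccccc2)[n:3][n:5]1-c1ccc(F)cc1`

C6-O7 and N5-C4 are the bonds at stake in `O=[c:4]1[o:7][c:6](-c2ccccc2)[n:3][n:5]1-c1ccc(F)cc1>>O=[C:4]=[O:7].Fc1ccc([N-:5][N+:3]#[C:6]c2ccccc2)cc1`. As drawn, from left to right, this step is a loss of carbon dioxide from a 1,3,4-oxadiazol-2(3H)-one to a nitrile imine.

The reactant, `O=[c:4]1[o:7][c:6](-c2ccccc2)[n:3][n:5]1-c1ccc(F)cc1`, is a five-membered ring of two carbons, two nitrogens and one oxygen, with no formal charge anywhere in the drawing. Read by label, the ring runs C4, O7, C6, N3, N5, with N5 bound to C4 again. C4 carries an exocyclic carbonyl oxygen beside its two ring neighbours, so all three partners of this carbon are heteroatoms. C6 bears a phenyl group. N5 bears a benzene ring with a fluorine para to N5, and N3 has no substituent. Written out with localised bonds, the ring has a double bond at C6-N3.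

Two ring bonds break, C6-O7 and N5-C4. They are not neighbours in the ring, so their loss divides it into two fragments: C4 with O7, and the chain N5, N3, C6. No new bond joins two atoms that stood apart in the reactant.

The first fragment, with the carbonyl oxygen still on C4, is carbon dioxide, `O=[C:4]=[O:7]`; C4-O7 rises to a double bond. The second is the open chain `Fc1ccc([N-:5][N+:3]#[C:6]c2ccccc2)cc1`, which is neutral overall and carries two formal charges: positive on N3 and negative on N5. C6-N3 is drawn there as a triple bond. C6 has two partners in this product, N3 and the phenyl group, and N5 likewise has two, N3 and the fluorinated ring.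

Both levels are run on one set of geometries, from B3LYP-D3(BJ)/def2-SVP; electronic energies in the gas phase are used throughout; reaction energies are differences between the separate, relaxed molecules of the two sides. For this step the calculation gives a reaction energy of 44.1 kcal/mol at B3LYP-D3(BJ)/def2-SVP and of 49.0 kcal/mol at ωB97M-V/def2-TZVP; the shift is +4.9 kcal/mol. For this class (111 counted steps), the median shift is +4.0 kcal/mol, with eight of ten between +3.3 kcal/mol and +4.9 kcal/mol; among those counted, this step lies at the upper end of that span. On a further step of the class, the reaction energy at ωB97M-V/def2-TZVP is estimated as the one at B3LYP-D3(BJ)/def2-SVP plus 4.0 kcal/mol, give or take 0.9 kcal/mol, that span's farthest reach from its median; the margin is on the shift between the two levels alone, not on how accurate either level is. Applied to this step, the rule turns 44.1 kcal/mol into 48.1 kcal/mol (plus 4.0 kcal/mol), against 49.0 kcal/mol at ωB97M-V/def2-TZVP; 0.9 kcal/mol apart, inside the margin.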